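Take the reaction as drawn, and look at what stands on its atoms: `COC(OC)[C:8]1=[C:2](C(F)(F)F)[N:1](C)[C:7](=[O:4])[C:6]1=O>>COC(OC)[C:8](/[C:2](C(F)(F)F)=[N:1]/C)=[C:6]=O.[C-:7]#[O+:4]`. The step drawn here, read from left to right, is a loss of carbon monoxide from a pyrrole-2,3-dione to an imidoylketene. What do you see in the reactant? It has a five-membered ring, running N1, C2, C8, C6, C7 and back to N1. N1 carries a methyl group, C2 a trifluoromethyl group, and C8 a dimethoxymethyl group, which is a carbon with two methoxy groups and one hydrogen. C2 and C8 share the one carbon-carbon double bond of the ring. C6 and C7 are neighbouring carbonyl carbons; C7 has O4 as its oxygen and is bonded to N1, which makes it an amide carbonyl.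

Which bonds have to go? Two of them: N1-C7 breaks and C7-C6 breaks. C7 and O4 then stand apart as carbon monoxide, a molecule of two atoms, with C7-O4 drawn triple where the reactant has it double, a formal negative charge on C7 and a formal positive charge on O4. And what becomes of the opened chain? N1-C2 rises to a double bond, and that is the imine unit of the product. C8-C2 drops to a single bond. C6-C8 rises to a double bond, and C6 is now the central carbon of the ketene, doubly bonded to both C8 and its oxygen.

Barriers are heights above the reactant at its lowest located minimum; the structures are the gas-phase ones throughout, and a solvent model is laid on them in single-point calculations; the level is B3LYP-D3(BJ)/def2-SVP throughout, and the kind of energy is electronic. For this step the calculation gives a barrier of 47.6 kcal/mol in the gas phase and of 51.0 kcal/mol in a conductor-like polarizable continuum model of acetonitrile, and the shift is +3.4 kcal/mol. Among the steps counted for the class, 245 in all, the same change of medium shifts the barrier by +5.1 kcal/mol in the median, and by +4.0 kcal/mol to +6.0 kcal/mol in eight of ten; this step is one of the counted; it lies below that span. As for a further step of this class, add 5.1 kcal/mol to the value in the gas phase, and the result estimates that step's barrier in the conductor-like model of acetonitrile, plus or minus 1.1 kcal/mol, the farthest that the span runs from its median; the margin tells how well the one medium's barrier can stand in for the other's, nothing on the continuum model's accuracy. With this step's own numbers the rule reads 47.6 kcal/mol plus 5.1 kcal/mol, or 52.7 kcal/mol; in the conductor-like model of acetonitrile the calculation finds 51.0 kcal/mol, a distance of 1.7 kcal/mol, outside the margin; without the 5.1 kcal/mol of the rule the gap is 3.4 kcal/mol.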